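Start with what sits on the reacting atoms. The chain of three nitrogens, `CC(C)[N-:8]/[N+:5](C)=[N:6]/C`, has an isopropyl group on N8, and N8 carries the formal negative charge. The middle atom, N5, has a methyl group and the formal positive charge, and the other end, N6, has a methyl group as well. N6 is joined to N5 by a double bond and N5 to N8 by a single bond. The partner is `Cl[C:9]#[CH:1]`: a triple bond between C9, which bears the chlorine, and C1, which bears a hydrogen. So the chain has two different ends, and the alkyne has two different ends.

Both ends of the chain can bond to the alkyne, closing a ring of five atoms: three nitrogens and two carbons. Two new bonds form, and there are two ways to pair the ends. Whichever way they pair, N6-N5 drops to a single bond and C1-C9 drops to a double bond. Path 1 is `CC(C)[N-:8]/[N+:5](C)=[N:6]/C.Cl[C:9]#[CH:1]>>CC(C)[N:8]1[N:5](C)[N:6](C)[CH:1]=[C:9]1Cl`: N6-C1 forms, N8-C9 forms, and the product is `CC(C)N1C(Cl)=CN(C)N1C`, with the chlorine on the ring carbon next to the nitrogen that bears the isopropyl group. Path 2 is `CC(C)[N-:8]/[N+:5](C)=[N:6]/C.Cl[C:9]#[CH:1]>>CC(C)[N:8]1[N:5](C)[N:6](C)[C:9](Cl)=[CH:1]1`: N6-C9 forms, N8-C1 forms, and the product is `CC(C)N1C=C(Cl)N(C)N1C`, with the chlorine on the ring carbon next to a nitrogen that bears a methyl group.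

The forecaster reasoned that N8 would be the most nucleophilic end of the chain. It reasoned that the chlorine would push lone-pair density into the alkyne and leave the low-lying empty orbital concentrated on C1, but it probably mistook the end, since such donation tends to make C1 electron-rich and leave that orbital larger on C9. The forecaster expected that N8 would pair with C1 and N6 with C9. That pairing would give path 2. The forecaster thought that path 1 would force the isopropyl group and the chlorine toward the same region of space. In path 2 the isopropyl group would sit next to the small hydrogen on C1, and the chlorine would end up next to the methyl group on N6. The forecaster judged that the electronic argument alone would be worth little on such a weakly polarized alkyne. The forecaster expected that path 2 would have the lower barrier, and that the two arguments added up would set the size of the gap.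

Energies are given in electronic energy at ωB97M-V/def2-TZVP//B3LYP-D3(BJ)/def2-SVP in the gas phase, unless something else is named, and a barrier is counted from the separated molecules. The blind forecast that path 2 would have the lower barrier holds: the barrier in electronic energy above the separated molecules at ωB97M-V/def2-TZVP//B3LYP-D3(BJ)/def2-SVP in the gas phase on path 2, 15.0 kcal/mol, is lower than that on path 1, 16.4 kcal/mol. As to the size of the difference, the blind forecast of 2.0 kcal/mol for the gap by which path 2 would lie below the other, both barriers taken in electronic energy above the separated molecules at ωB97M-V/def2-TZVP//B3LYP-D3(BJ)/def2-SVP in the gas phase, came out 0.6 kcal/mol too large, which counts as a hit.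

Now follow each path to its transition state, where the reacting atoms form a ring of five atoms. Take path 1 and its two new bonds: N8-C9 at the transition state of path 1, 2.30 Å, is longer than N6-C1, 2.09 Å. To put a figure on each new bond, by bond order is meant the Wiberg bond order in the IAO basis, at B3LYP-D3(BJ)/def2-SVP. Counted that way, N6-C1 stands at 33% of its change in bond order at the transition state of path 1, and N8-C9 stands at 28% of its change in bond order. N6-C1 and N8-C9 are about equally far along at the transition state of path 1.

Path 2, with the ends paired the other way, gets the same two questions. N8-C1 at the transition state of path 2, 2.23 Å, is longer than N6-C9, 2.13 Å. In bond order, N6-C9 stands at 31% of its change in bond order at the transition state of path 2, and N8-C1 stands at 30% of its change in bond order. At the transition state of path 2, N6-C9 and N8-C1 are about equally far along. As to the position on the path, the transition state is early in both paths.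

Put the two barriers next to each other once more: the barrier in electronic energy above the separated molecules at ωB97M-V/def2-TZVP//B3LYP-D3(BJ)/def2-SVP in the gas phase of path 2 lies 1.4 kcal/mol below that of path 1, and path 2 is favoured over path 1, of the paths computed. Now the two ring products: the reaction energy in electronic energy between the separate, relaxed molecules of the two sides at ωB97M-V/def2-TZVP//B3LYP-D3(BJ)/def2-SVP in the gas phase on path 1, -61.4 kcal/mol, and that on path 2, -61.1 kcal/mol, are about the same. A last look goes to the barriers from the level of the geometries: the barrier in electronic energy above the separated molecules at B3LYP-D3(BJ)/def2-SVP in the gas phase on path 2, 10.8 kcal/mol, is lower than that on path 1, 12.0 kcal/mol.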